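`CC(=O)c1cc[nH:3][c:9](=[O:7])n1.[OH2:1]`

Look first at the left-hand molecule as drawn. It is a six-membered ring with two nitrogens. N3 carries the hydrogen H3, and its neighbour C9 carries the carbonyl oxygen O7. On its other side, C9 is bonded to the second ring nitrogen, and the next ring carbon bears the acetyl group. What else takes part? One water molecule, with its oxygen O1 and its hydrogen H1. Written out, the step runs `CC(=O)c1cc[nH:3][c:9](=[O:7])n1.[OH2:1]>>CC(=O)c1cc[n:3][c:9]([OH:7])n1.[OH2:1]`.

The step drawn here, read from left to right, is a tautomerisation by a 1,3-proton shift over one relay molecule.

Which bonds change? H3-N3 breaks and H3-O1 forms; O1-H1 breaks and O7-H1 forms. C9-O7 drops to a single bond. So the water molecule takes up one hydrogen and hands over another, and the product carries a hydroxyl group on C9.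

Now you can ask how high the barrier of this step is. And which number do you quote, when one saddle point can be given in several kinds of energy?

So that we all mean the same thing, read every energy as electronic energy at ωB97M-V/def2-TZVP on geometries from B3LYP-D3(BJ)/ma-def2-SVP (with p functions on hydrogen) in a conductor-like polarizable continuum model of water unless the sentence names something else, and every barrier as measured from the separated molecules; the geometries were optimised in that medium too.

Start with the electronic energy, where the calculation finds a barrier of 10.8 kcal/mol at ωB97M-V/def2-TZVP//B3LYP-D3(BJ)/ma-def2-SVP (with p functions on hydrogen) in a conductor-like polarizable continuum model of water, in electronic energy, above the separated molecules. Put in the zero-point energy, and what comes out? The saddle point now stands at a barrier of 9.1 kcal/mol at ωB97M-V/def2-TZVP//B3LYP-D3(BJ)/ma-def2-SVP (with p functions on hydrogen) in a conductor-like polarizable continuum model of water, in electronic energy with zero-point energy, above the separated molecules. And enthalpy? Here you read a barrier of 7.6 kcal/mol at ωB97M-V/def2-TZVP//B3LYP-D3(BJ)/ma-def2-SVP (with p functions on hydrogen) in a conductor-like polarizable continuum model of water, in enthalpy, above the separated molecules.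

Go on to the harmonic free energy, and you reach a barrier of 19.0 kcal/mol at ωB97M-V/def2-TZVP//B3LYP-D3(BJ)/ma-def2-SVP (with p functions on hydrogen) in a conductor-like polarizable continuum model of water, in free energy (harmonic, 1 atm), above the separated molecules. Treat the low modes after Grimme, and the same saddle point carries a barrier of 19.2 kcal/mol at ωB97M-V/def2-TZVP//B3LYP-D3(BJ)/ma-def2-SVP (with p functions on hydrogen) in a conductor-like polarizable continuum model of water, in free energy (low modes after Grimme, 1 atm), above the separated molecules.

What is left to choose? The standard state, which is the reference concentration of each dissolved molecule to which a free energy is referred. Take the molar standard state with the harmonic treatment, and the calculation has a barrier of 17.1 kcal/mol at ωB97M-V/def2-TZVP//B3LYP-D3(BJ)/ma-def2-SVP (with p functions on hydrogen) in a conductor-like polarizable continuum model of water, in free energy (harmonic, 1 M), above the separated molecules. Keep that standard state and treat the low modes after Grimme, and you arrive at a barrier of 17.3 kcal/mol at ωB97M-V/def2-TZVP//B3LYP-D3(BJ)/ma-def2-SVP (with p functions on hydrogen) in a conductor-like polarizable continuum model of water, in free energy (low modes after Grimme, 1 M), above the separated molecules.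

Where does the step lead? It carries a 4.3 kcal/mol reaction energy at B3LYP-D3(BJ)/ma-def2-SVP (with p functions on hydrogen) in a conductor-like polarizable continuum model of water, in electronic energy, between the minima at the two ends of the path. It also has a 2.7 kcal/mol reaction energy at ωB97M-V/def2-TZVP//B3LYP-D3(BJ)/ma-def2-SVP (with p functions on hydrogen) in a conductor-like polarizable continuum model of water, in electronic energy, between the minima at the two ends of the path.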